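The hydrogen member is drawn as `O=[C:1]=[CH2:4].C1C[CH:2]=[CH:3]O1>>O=[C:1]1[CH2:4][C@H:3]2OCC[C@@H:2]12`, and the fluoro member as `O=[C:1]=[CH:4]F.C1C[CH:2]=[CH:3]O1>>O=[C:1]1[C@@H:4](F)[C@H:3]2OCC[C@@H:2]12`. The pair shown is made of two reactions of a single class: from left to right as drawn, a [2+2] cycloaddition of a ketene with an alkene to a cyclobutanone each time.

The single change between the two members is on C4: one of the two hydrogen atoms that C4 carries in the hydrogen member is a fluorine atom in the fluoro member. On the left-hand side of each reaction stand two molecules: a ketene, in which C1 bears the oxygen atom and is double-bonded to C4, and a five-membered ring with one oxygen atom, in which C2 is double-bonded to C3 and C3 is joined to the ring oxygen. On the right-hand side stands one molecule, a cyclobutanone with the ring C1, C2, C3, C4, fused to the five-membered ring along C2-C3. The new bonds are C4-C3 and C1-C2. The double bonds C4-C1 and C2-C3 are gone; each drops to a single bond. The fluorine atom stands on C4 on both sides, directly on an atom whose bonds change: the ketene's end carbon on the left, the ring carbon between C1 and C3 on the right.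

Two reaction energies within 1.0 kcal/mol of each other are too close to call; otherwise the more negative one is named as the lower; neither the level nor the medium changes: each number is a reaction energy at B3LYP-D3(BJ)/def2-SVP in the gas phase; a reaction energy is, for both members, the difference between the separate, relaxed molecules of the two sides, left-hand side subtracted from right-hand side; the structures of reactants and products were optimised once, at B3LYP-D3(BJ)/def2-SVP, and their harmonic frequencies come from that level too; free energy is meant at 298.15 K, with each molecule as an ideal gas at 1 atm; both reactions join two molecules into one; the entropy lost with the free motion of two molecules enters only the free energy, with a plus sign. Taken in electronic energy, the reaction energy is -26.0 kcal/mol in the hydrogen member's case and -39.5 kcal/mol in the fluoro member's; the difference comes to 13.5 kcal/mol, and the lower value belongs to the fluoro member. In free energy the hydrogen member shows a reaction energy of -9.2 kcal/mol, the fluoro member one of -22.1 kcal/mol; the fluoro member's reaction energy is the lower of the two, by 12.9 kcal/mol. The difference, the fluoro member's reaction energy less the hydrogen member's, is what a formal exchange would cost or give: the fluoro member's reaction forwards together with the hydrogen member's backwards. The hydrogen member's reaction energy shifts by +16.8 kcal/mol between electronic energy and free energy; the fluoro member's shifts by +17.4 kcal/mol; the difference between the two changes by 0.6 kcal/mol, from -13.5 kcal/mol to -12.9 kcal/mol. The count for this class covers 45 pairs built from 58 reactions: the median sizes are 17.1 kcal/mol for the shift of a reaction energy and 0.4 kcal/mol for the change of a difference; in eight pairs out of ten the change stays at 0.6 kcal/mol or less; 39 pairs can be ranked in electronic energy, and in free energy the ranking is unchanged in 38, reversed in none and lost, as too close, in 1; this pair was itself counted. Given a further pair from this class, carry the difference in electronic energy over unchanged; eight times out of ten the difference in free energy lies within 0.6 kcal/mol of that; the lower member stays the lower in 38 of 39 pairs that can be ranked; for a single reaction energy the median shift is 17.1 kcal/mol, two times the difference's 0.4 kcal/mol or more; agreement between the two settings is counted; the accuracy of the harmonic treatment is a separate matter. This pair: a change of 0.6 kcal/mol in the difference, within the 0.6 kcal/mol that covers eight pairs in ten; the ranking is the same both times: the fluoro member lies lower in electronic energy and in free energy.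

How often such an estimate holds was counted on some computed cases of the class; for further cases it may hold less often.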